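Let us put the step on the board: `c1([c:7](c(C#Cc2ccc(cc2)[N+]([O-])=O)cc(Cc2c(C)cc(cc2C)OCC(NC)=O)c1)[O-:2])C(C)C.CNC(=O)[CH2:4][Cl:5]>>C(=O)(NC)[CH2:4][O:2][c:7]1c(C(C)C)cc(cc1C#Cc1ccc([N+](=O)[O-])cc1)Cc1c(C)cc(OCC(NC)=O)cc1C.[Cl-:5]`.

The change drawn is an SN2 attack on an alkyl halide by an aryloxide.

The forecaster pictured O2 attacking C4 from the back side, with chloride leaving in one concerted step. We take the structures slowly before we go on. On the left of the board, O2 carries the formal negative charge of the substrate and sits on C7. The ring atoms beside C7 bear an isopropyl group and an alkyne, and the alkyne runs out to a ring with a nitro group. In the chloroacetamide, C4 stands between Cl5 and the amide carbonyl. On the right, O2-C4 is a new bond, C4-Cl5 is gone, and chloride appears as an anion.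

The forecaster reasoned that this anion should be a weak nucleophile because its charge would spread into the ring and through the alkyne toward the nitrophenyl group. The forecaster thought the chloroacetamide would be activated by its amide carbonyl. It reasoned that attraction between the anion and the amide should put the electronic saddle point close to the separated partners or a little below them. The forecaster argued that joining two species into one should add a cost in free energy, and it expected a positive barrier on that account. For the geometry, the forecaster expected a fairly central transition state. Such a structure should have C4-Cl5 stretched beyond its length in the reactant and O2-C4 longer than in the product.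

Let us see what the calculation has to say. A neural network potential named OrbMol v2 supplied the energies and geometries. Barriers start from the separate molecules, in gas-phase free energy (1 atm, 298 K, Grimme's treatment of low modes), unless said otherwise. This step has a barrier that comes to 20.8 kcal/mol. The blind forecast of 11.0 kcal/mol for the barrier proved 9.8 kcal/mol too low. The whole step also carries a reaction energy that comes to 16.2 kcal/mol between the separated, relaxed molecules of the two sides. The path was followed from one initial conformer.

How far have the bonds changed at the transition state? GFN2-xTB yielded charges and Wiberg bond orders. We find O2-C4 with a bond order of 0.35 at the saddle point, C4-Cl5 with a bond order of 0.47 and C7-O2 with a bond order of 1.32. Now the charge on the two reactants. The substrate has given up charge at the saddle point, and the chloroacetamide has taken up charge at the saddle point.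

We turn to the lengths, with the new bond O2-C4. The structure has O2-C4 at 2.02 Å at the saddle. The guess of 1.95 Å for O2-C4 proved 0.07 Å too short. For comparison we have an O2-C4 length of 1.42 Å at the product end of the path.

Now C4-Cl5. We find a C4-Cl5 length of 1.78 Å at the reactant end of the path and C4-Cl5 measuring 2.26 Å at the saddle. The guess of 2.20 Å for C4-Cl5 lay 0.06 Å too short. The potential was trained to match ωB97M-V/def2-TZVPD. In a polar solvent, which stabilises the halide ion, such an alkylation as a rule runs downhill; the uphill reaction energy holds for the gas phase.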